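In `C[C:5](CC1CCCC1)=[O+:4][BH3-:1]>>C[C@@H:5](CC1CCCC1)[O:4][BH2:1]` H1-C5 forms. B1-H1 breaks. The step drawn here, read from left to right, is a hydride shift from boron to carbon in the Lewis adduct of a borane and a carbonyl compound. The reactant is a ketone whose oxygen, O4, carries a bond to boron, B1. B1 holds three hydrogens, H1 among them, and the drawing puts a formal minus charge on B1 and a formal plus charge on O4. The carbonyl carbon, C5, is double-bonded to O4 and has two carbon groups on it: a methyl group and a methylene group that leads on to a saturated five-membered carbon ring. C5 bears no hydrogen in the reactant. H1 passes from B1 to C5, and C5-O4 drops to a single bond. In the product C5 has four different groups, namely the former H1, the methyl group, the methylene group with its ring, and O4, and it is drawn with one defined configuration. O4 links C5 to B1, which now holds two hydrogens, and the formal charges are gone. As its zero a barrier has the reactant at its lowest located minimum; nothing was optimised in a solvent model: the gas-phase geometries are kept, and the energy in such a model is computed on them as they are; every barrier here is an electronic energy at B3LYP-D3(BJ)/def2-SVP. This step's barrier stands at 19.7 kcal/mol in a conductor-like polarizable continuum model of acetonitrile and at 20.3 kcal/mol in the SMD (solvation model based on density) continuum model of acetonitrile, a shift of +0.6 kcal/mol with the change of model. Looking at all 257 counted steps of this class, the median of the shifts is +0.6 kcal/mol, and +0.3 kcal/mol to +0.8 kcal/mol is the span of eight in ten; this step belongs to those counted and lies within that span. Should a further step of the class come up, add 0.6 kcal/mol to the value in the conductor-like model of acetonitrile, and the result estimates that step's barrier in the SMD model of acetonitrile; the margin on that is 0.3 kcal/mol (so far does the span reach from its median); the margin is on the shift alone, not on how true either model is. For the step at hand, 19.7 kcal/mol plus 0.6 kcal/mol gives 20.3 kcal/mol, the very value computed in the SMD model of acetonitrile, to the tenth; had nothing been added, 0.6 kcal/mol would lie between the two.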